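A: On seeing `C[CH2:8]CN(N)[CH:4]([OH:1])[CH:2]=[O:9]>>C[CH:8](CN(N)[CH:4]=[O:1])[CH2:2][OH:9]`, the forecaster thought that this would be one single event, with every change in the same pass.

B: What has to change, going by the drawing alone?

A: C2-C4 breaks and C8-C2 forms. H8 moves from C8 to C2, so C8-H8 breaks and C2-H8 forms. H1 moves from O1 to O9, so O1-H1 breaks and O9-H1 forms. C4-O1 rises to a double bond and C2-O9 drops to a single bond. C4 ends as the carbon of a formyl group on nitrogen, and C2 ends as the carbon of a primary alcohol.

B: How costly did that look from the structures?

A: The forecaster reasoned that the step would offer no way to spread the electronic reorganization over several steps. It argued that no stabilizing cyclic array of orbitals would be available for a carbon migration across a saturated chain. It thought that formal one-step shortcuts of this type should be very costly. It expected a barrier above those of ordinary pericyclic processes.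

B: And the shape of the saddle point?

A: The forecaster pictured a compact arrangement with C2 bridging C4 and C8. C2 should sit nearly symmetrically between those two partners. It expected C2-C4 to stay slightly shorter than C8-C2 because C4 should retain partial bonding until the amide carbonyl had developed. Both hydrogens should sit roughly midway between the atoms they leave and the atoms they reach.

B: Early, late, or in between?

A: The forecaster judged that the simultaneous motions of heavy atoms and hydrogens would make the transition state structurally intermediate. It concluded that the transition state would be central.

B: Let us go to the calculation. Which energies are we talking about?

A: What follows is electronic energy at ωB97M-V/def2-TZVP on geometries from B3LYP-D3(BJ)/def2-SVP in the gas phase wherever nothing else is named, with each barrier counted from the minimum at the reactant end of the path.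

B: How do the two ends of the path compare?

A: The calculation has a -16.2 kcal/mol reaction energy in electronic energy between the minima at the two ends of the path at ωB97M-V/def2-TZVP//B3LYP-D3(BJ)/def2-SVP in the gas phase.

B: And the climb between them?

A: The step carries a barrier of 80.4 kcal/mol in electronic energy above the minimum at the reactant end of the path at ωB97M-V/def2-TZVP//B3LYP-D3(BJ)/def2-SVP in the gas phase. The blind forecast of 75.0 kcal/mol for the barrier in electronic energy above the minimum at the reactant end of the path at ωB97M-V/def2-TZVP//B3LYP-D3(BJ)/def2-SVP in the gas phase lies 5.4 kcal/mol under the calculated value.

B: Now the carbon skeleton. What of the forming bond to C8?

A: The optimised structure has a C8-C2 distance of 1.89 Å at the transition state, against a C8-C2 distance of 1.54 Å at the product end of the path. The blind forecast of 2.20 Å for C8-C2 at the transition state is 0.31 Å longer than the calculated value.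

B: And the bond that C2 is leaving?

A: The path starts from a C2-C4 distance of 1.52 Å at the reactant end of the path and then comes to a C2-C4 distance of 1.92 Å at the transition state. The forecast of 2.10 Å for C2-C4 is 0.18 Å longer than the calculated value.

B: Where are the two hydrogens at that point?

A: Around H1 the transition state shows an O1-H1 distance of 1.52 Å beside an O9-H1 distance of 1.04 Å. Around H8 it shows a C8-H8 distance of 1.34 Å beside a C2-H8 distance of 1.23 Å. H1 lies further towards O9 than the roughly midway position that the forecaster expected.

B: Distances only go so far. What about bond orders and charges?

A: Charges are IAO charges and bond orders are Wiberg bond orders in the IAO basis, at B3LYP-D3(BJ)/def2-SVP. On C2 the calculation has 0.25 e on C2 at the reactant end of the path and then -0.07 e on C2 at the transition state. On H8 it has 0.11 e on H8 at the reactant end of the path and then 0.25 e on H8 at the transition state.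

B: How do the bonds around C2 compare at the saddle point?

A: The computed structure has C8-C2 with a bond order of 0.47 and C2-C4 with a bond order of 0.55. Along the path C8-C2 and C2-C4 change together. C8-C2 has covered 48% of the way to its product bond order at the transition state, and C2-C4 has covered 42% of the way to its product bond order.

B: And the bonds to the hydrogens?

A: The bond order of O9-H1 at the transition state, 0.65, is larger than that of C2-H8, 0.49. The bond order of C8-H8 at the transition state, 0.35, is smaller than that of C2-C4, 0.55. O9-H1 has covered 76% of the way to its product bond order at the transition state, and C8-H8 has covered 63% of the way to its product bond order. Along the path C2-C4 lags behind O9-H1.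

B: What do all six forming and breaking bonds come to?

A: On average the several forming and breaking bonds stand at 59% of their change in bond order at the transition state. The blind forecast that the transition state would be central holds: this is a central transition state.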